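`C[C:9]#[N+:7][CH2-:8].C[C:3](C=O)=[CH2:1]>>C[C:9]1=[N:7][CH2:8][CH2:1][C@:3]1(C)C=O`

`C[C:9]#[N+:7][CH2-:8].C[C:3](C(F)(F)F)=[CH2:1]>>C[C:9]1=[N:7][CH2:8][CH2:1][C@:3]1(C)C(F)(F)F`

Taken from left to right as drawn, the one reaction is a 1,3-dipolar cycloaddition of a nitrile ylide to an alkene and so is the other.

The single change between the two reactions is the group on C3: a formyl group in the formyl member, a trifluoromethyl group in the trifluoromethyl member. On the left-hand side of each stand two molecules. One is the nitrile ylide, the same in both members: a chain of C9, N7 and C8, with a methyl group on C9, a positive formal charge on N7 and a negative one on C8. The other is an alkene, whose C3 carries a methyl group and the changed group and whose C1 is a methylene end. The right-hand side of each is one molecule with a five-membered ring that holds one nitrogen atom. Two bonds are new on that side: C9-C3 forms and C8-C1 forms. The double bond C3-C1 drops to a single bond. The triple bond of the ylide stands as a carbon-nitrogen double bond in the ring, and the two formal charges are gone. The changed group sits directly on C3 on both sides, an atom whose bonds change. On the left-hand side C3 is an alkene carbon; on the right-hand side it is a ring carbon bonded to C9 and C1.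

The level B3LYP-D3(BJ)/def2-SVP and the gas phase are common to the four reaction energies; a difference of 1.0 kcal/mol or less is too close to call; above that, the lower reaction energy is the more negative or less positive one; reactants and products keep the structures optimised at B3LYP-D3(BJ)/def2-SVP, where their harmonic frequencies are computed as well; a reaction energy is, for both members, the difference between the separate, relaxed molecules of the two sides, left-hand side subtracted from right-hand side; a molecule's zero-point-corrected energy takes in, beside the electronic energy, the energy that its harmonic vibrations keep at absolute zero.

Taken in electronic energy, the reaction energy is -66.6 kcal/mol in the formyl member's case and -72.9 kcal/mol in the trifluoromethyl member's; the difference comes to 6.3 kcal/mol, and the lower value belongs to the trifluoromethyl member.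

In the zero-point-corrected energy, -61.0 kcal/mol is computed as the reaction energy of the formyl member, -67.0 kcal/mol as that of the trifluoromethyl member; the two differ by 6.0 kcal/mol, with the trifluoromethyl member the lower.

The difference, the trifluoromethyl member's reaction energy less the formyl member's, is itself a reaction energy: that of a formal exchange, the trifluoromethyl member's reaction run forwards and the formyl member's run backwards.

On going from electronic energy to the zero-point-corrected energy the reaction energy of the formyl member shifts by +5.6 kcal/mol, the one of the trifluoromethyl member by +5.9 kcal/mol; that takes the difference from -6.3 kcal/mol to -6.0 kcal/mol: a change of 0.3 kcal/mol.

For this class the count runs over 149 pairs, which draw on 176 reactions: this change of the kind of energy shifts a reaction energy by 6.2 kcal/mol and the difference within a pair by 0.2 kcal/mol, median sizes; in eight pairs out of ten the difference changes by at most 0.5 kcal/mol; a lower member is named in electronic energy in 115 pairs; in the zero-point-corrected energy that member stays lower in 112, gives way in none, and the call is too close in 3; this pair was itself counted.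

If the pair is a new one of this class, the difference in electronic energy is kept as the estimate in the zero-point-corrected energy, with 0.5 kcal/mol either way covering eight cases out of ten; of the 115 ranked pairs the ranking survives in 112; for a single reaction energy the median shift is 6.2 kcal/mol, two times the difference's 0.2 kcal/mol or more; what is measured is the change of the kind of energy, not the error of the harmonic treatment.

This pair's own difference changes by 0.3 kcal/mol between the two settings, within the rule's 0.5 kcal/mol; the ranking is the same both times: the trifluoromethyl member lies lower in electronic energy and in the zero-point-corrected energy.

How often such an estimate holds was counted on some computed cases of the class; for further cases it may hold less often.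

The electronic reaction energies are better taken from ωB97M-V/def2-TZVP, which on the same geometries gives -73.8 kcal/mol for the formyl member and -79.1 kcal/mol for the trifluoromethyl member.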